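This case starts from `C[C@@H:3]1[CH:1]=[C:5](Oc2ccccc2)[CH2:9][N:7]=[N:2]1`. A ring of six atoms is drawn, and its two nitrogens, N2 and N7, stand next to each other, joined by a double bond. N2 is bonded to C3, a stereocentre that carries a methyl group and one hydrogen. N7 is bonded to C9, a methylene carbon. The phenoxy group stands on C5, which is joined to C9 on one side and, through the one carbon-carbon double bond of the ring, to C1 on the other. C1 carries one hydrogen and links C5 to C3. Of the two carbons that hold the nitrogens, C3 bears the methyl group directly, whereas C9 has the phenoxy-bearing C5 as its neighbour.

The reaction as drawn is `C[C@@H:3]1[CH:1]=[C:5](Oc2ccccc2)[CH2:9][N:7]=[N:2]1>>C/[CH:3]=[CH:1]/[C:5](Oc1ccccc1)=[CH2:9].[N:7]#[N:2]`. Read from left to right, it takes both nitrogens out of the ring as dinitrogen, `[N:7]#[N:2]`, and leaves the diene `[CH2:9]=[C:5](/[CH:1]=[CH:3]/C)Oc1ccccc1`, in which C3, C1, C5 and C9 form an open chain. Two bonds break, C3-N2 and C9-N7. C3-C1 rises to a double bond, and so does C5-C9, while C1-C5 drops to a single bond. N7-N2 ends as the triple bond of dinitrogen. No pair of atoms that was unbonded in the ring becomes bonded in the products. The phenoxy group stays on C5 and the methyl group stays on C3, so each of them ends on a carbon of a double bond. The stereocentre at C3 is gone, and the new double bond at C3 is drawn trans.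

How high is the barrier to this loss of dinitrogen?

Energies are electronic, at B3LYP-D3(BJ)/def2-SVP; the barrier is counted from the minimum at the reactant end of the path; each number in a solvent rests on single points at the gas-phase geometries and is set against the gas phase; 0.5 kcal/mol or less counts as about the same. The calculation gives a barrier of 8.7 kcal/mol in the gas phase. Acetonitrile raises the barrier by 1.7 kcal/mol in the conductor-like model and raises it by 2.2 kcal/mol in SMD. Toluene raises the barrier by 0.9 kcal/mol in the conductor-like model and raises it by 1.2 kcal/mol in SMD. Of the two solvents in the conductor-like model, acetonitrile gives the higher barrier, by 0.8 kcal/mol.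

The charges are IAO charges. The labelled atoms are the six ring atoms as drawn, C1, C3, C5, C9, N2 and N7: at them C3-N2 and C9-N7 break, C3-C1 and C5-C9 rise to double bonds, C1-C5 drops to a single bond, and N7-N2 becomes a triple bond. Signs aside, the labelled atoms bear about as much charge at the transition state as at the reactant end of the path. In every 100 steps computed alike whose labelled atoms bear about as much charge, signs aside, at the transition state, acetonitrile in the conductor-like model lowers the barrier in 51, raises it in 16 and leaves it about the same in 33: this step belongs to the 16 with the higher barrier; in SMD acetonitrile raises this step's barrier.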